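The forecaster could see the structures and the list of bonds that change, and it could see no number of the calculation. The reaction as drawn is `N#CC[C:7](CC#N)=[S+:8][O-:1].CC(=O)[C:9]#[CH:3]>>CC(=O)[C:9]1=[CH:3][O:1][S:8][C:7]1(CC#N)CC#N`.

As drawn, from left to right, this step is a 1,3-dipolar cycloaddition of a sulfine (a thiocarbonyl oxide) to an alkyne.

Partner A is `N#CC[C:7](CC#N)=[S+:8][O-:1]`, which bears O1, C7 and S8, and partner B is `[CH:3]#[C:9]C(C)=O`, which bears C3 and C9.

What do the drawn structures show? C7 carries two cyanomethyl groups and is double-bonded to S8, and S8 carries O1. In the other molecule an acetyl group stands on C9, and C3 is the terminal carbon of the triple bond. Two bonds form, C7-C9 and O1-C3, and they close a five-membered ring of O1, S8, C7, C9 and C3. C7-S8 drops to a single bond, and C9-C3 drops to a double bond.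

What should these atoms do, and at what cost? The forecaster reasoned that the acetyl group on C9 would polarise the triple bond and leave C3 as its electrophilic end. It reasoned that the negatively charged O1 would be the most nucleophilic site of the dipole. The forecaster expected the main interaction to run from O1 into C3. The oxygen-carbon bond should therefore be well advanced at the transition state, and the carbon-carbon bond should stay clearly behind it. The forecaster thought that the two cyanomethyl groups would slightly temper the nucleophilicity of C7. It reasoned that C7 must become a quaternary ring atom beside the acetyl-bearing C9, and that this would keep the C7-C9 distance long and add to the barrier. The forecaster reasoned that the barrier would come from a balance: a reactive dipole and an activated alkyne on one side, the cost at C7 and the supposedly lost conjugation of the ketone on the other, but it was mistaken about the ketone, which stays conjugated with the C9-C3 double bond in the product. The forecaster guessed a figure for the barrier and a figure for each of the two forming bonds. The forecaster concluded that one bond part made and the other just starting would put the transition state in the central region of the path.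

Which frontier orbitals face each other across the gap? Partner A has the HOMO of partner A at -7.6 eV at B3LYP-D3(BJ)/def2-SVP and the LUMO of partner A at -3.0 eV at B3LYP-D3(BJ)/def2-SVP. Partner B has the HOMO of partner B at -7.4 eV at B3LYP-D3(BJ)/def2-SVP and the LUMO of partner B at -1.8 eV at B3LYP-D3(BJ)/def2-SVP. The gap from the HOMO of partner A to the LUMO of partner B at B3LYP-D3(BJ)/def2-SVP, 5.8 eV, is larger than the gap from the HOMO of partner B to the LUMO of partner A at B3LYP-D3(BJ)/def2-SVP, 4.4 eV.

How much energy separates the two ends of the step, and how high is the pass between them? Unless something else is named, an energy here is an electronic energy with zero-point energy at M06-2X/def2-TZVP on geometries from B3LYP-D3(BJ)/def2-SVP in the gas phase, and a barrier is counted from the complex of the two partners. The step as a whole has a -49.1 kcal/mol reaction energy in electronic energy with zero-point energy between the minima at the two ends of the path at M06-2X/def2-TZVP//B3LYP-D3(BJ)/def2-SVP in the gas phase. The pass itself comes out in the calculation as a 25.1 kcal/mol barrier in electronic energy with zero-point energy above the complex of the two partners at M06-2X/def2-TZVP//B3LYP-D3(BJ)/def2-SVP in the gas phase. The blind forecast of 19.0 kcal/mol for the barrier in electronic energy with zero-point energy above the complex of the two partners at M06-2X/def2-TZVP//B3LYP-D3(BJ)/def2-SVP in the gas phase was 6.1 kcal/mol too low.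

Where do the reacting atoms stand at that pass? The optimised structure has C7-C9 measuring 2.42 Å at the transition state. The forecast of 2.45 Å for C7-C9 was 0.03 Å too long, which counts as a hit. The same structure has O1-C3 measuring 1.93 Å. The forecast of 2.00 Å for O1-C3 was 0.07 Å too long, which counts as a hit.

How has the charge on the four ring atoms of the forming bonds moved by then? Charges are IAO charges and bond orders are Wiberg bond orders in the IAO basis, at B3LYP-D3(BJ)/def2-SVP. O1 carries -0.78 e on O1 at the reactant end of the path and then -0.64 e on O1 at the transition state. C3 carries -0.14 e on C3 at the reactant end of the path and then -0.07 e on C3 at the transition state. C7 carries -0.20 e on C7 at the reactant end of the path and then -0.10 e on C7 at the transition state. C9 carries -0.10 e on C9 at the reactant end of the path and then -0.14 e on C9 at the transition state.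

How far along the way from open partners to closed ring does the saddle point stand? The closed ring has C7-C9 measuring 1.52 Å at the product end of the path and O1-C3 measuring 1.33 Å. The saddle point has a C7-C9 bond order of 0.24 at the transition state and an O1-C3 bond order of 0.41. Among the bonds already present in the partners, the computed structure shows a C7-S8 bond order of 1.37, a C9-C3 bond order of 2.39 and an S8-O1 bond order of 1.11. C7-C9 has covered 24% of the way to its product bond order, and O1-C3 has covered 35% of the way to its product bond order. On average the two forming bonds stand at 30% of their change in bond order. The two forming bonds show a synchronicity of 0.82 at the transition state.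

As for the look of the transition state, the blind forecast that the transition state would be central does not hold: the transition state is early.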